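Consider the five-membered ring in `CC(=O)O[C:5]1=[CH:2][CH2:6]N(C(C)=O)[CH2:3]1>>CC(=O)O[c:5]1[cH:2][cH:6]n(C(C)=O)[cH:3]1.[H][H]`. The ring nitrogen carries an acetyl group, and C3 and C6, the two carbons that each hold a hydrogen to be lost, are both bonded to that nitrogen. C5 carries an acetoxy group through its ester oxygen; it is joined to C3 on one side and, by the drawn double bond, to C2 on the other. C2 bears one hydrogen and is bonded to C6. The acetoxy group therefore stands next to one reacting carbon, C3, while the acetyl group stands on the nitrogen that links both reacting carbons.

Reading across the arrow, C3-H3 and H6-C6 break and H6-H3 forms. In the ring, C6-C2 and C5-C3 gain double-bond character, and C2-C5 drops to a single bond. As drawn, from left to right, this step is a loss of dihydrogen from a five-membered ring (a 1,4-elimination across the ring).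

The saddle point of this step and the minima on both sides were optimised at B3LYP-D3(BJ)/def2-SVP, and every other level here is a single point on those geometries. How high does the saddle point stand above the reactant, and how far does that figure differ from level to level? What is the reaction energy at each level? The setting, unless another is named: electronic energy, B3LYP-D3(BJ)/def2-SVP, the gas phase, with a barrier measured from the reactant at its lowest located minimum.

Two of the single-point levels share a functional and differ in basis set, and the third has a functional of its own. For the first of the pair, going from B3LYP-D3(BJ)/def2-SVP to M06-2X/6-31G(d)//B3LYP-D3(BJ)/def2-SVP, in electronic energy in the gas phase, raises the barrier, counted from the reactant at its lowest located minimum, by 5.7 kcal/mol. For the second of the pair, going from B3LYP-D3(BJ)/def2-SVP to M06-2X/def2-TZVP//B3LYP-D3(BJ)/def2-SVP, in electronic energy in the gas phase, raises the barrier, counted from the reactant at its lowest located minimum, by 4.6 kcal/mol. For the third level, going from B3LYP-D3(BJ)/def2-SVP to ωB97X-D/def2-TZVP//B3LYP-D3(BJ)/def2-SVP, in electronic energy in the gas phase, raises the barrier, counted from the reactant at its lowest located minimum, by 4.9 kcal/mol.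

As for the heights themselves, the barrier in electronic energy above the reactant at its lowest located minimum in the gas phase, always with the saddle point and the minima on both sides as optimised at B3LYP-D3(BJ)/def2-SVP, comes to 59.2 kcal/mol at B3LYP-D3(BJ)/def2-SVP, 64.9 kcal/mol at M06-2X/6-31G(d), 63.8 kcal/mol at M06-2X/def2-TZVP and 64.1 kcal/mol at ωB97X-D/def2-TZVP.

Now the reaction energies of the same step, which ends in the substituted ring and dihydrogen. The level of the geometries yields a 16.8 kcal/mol reaction energy at B3LYP-D3(BJ)/def2-SVP in the gas phase, in electronic energy, between the separate, relaxed molecules of the two sides. The first of the pair of single points yields a 19.2 kcal/mol reaction energy at M06-2X/6-31G(d)//B3LYP-D3(BJ)/def2-SVP in the gas phase, in electronic energy, between the separate, relaxed molecules of the two sides. The second of the pair yields a 16.7 kcal/mol reaction energy at M06-2X/def2-TZVP//B3LYP-D3(BJ)/def2-SVP in the gas phase, in electronic energy, between the separate, relaxed molecules of the two sides. The third single point yields a 19.4 kcal/mol reaction energy at ωB97X-D/def2-TZVP//B3LYP-D3(BJ)/def2-SVP in the gas phase, in electronic energy, between the separate, relaxed molecules of the two sides.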